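How high is the barrier of this ring closure, and how far does it differ from one setting of the calculation to the next?

Let us start with the ring of five atoms in which the bonds change at the saddle point, and read those atoms off the reaction as drawn: `[CH:4]#[N+:3][O-:5].COC(=O)[C:7]#[C:8]c1ccccc1>>COC(=O)[c:7]1[cH:4][n:3][o:5][c:8]1-c1ccccc1`. Going round that ring, you meet C4, N3, O5, C8 and C7.

Three of these atoms come from `[CH:4]#[N+:3][O-:5]`, a nitrile oxide. It is a short chain: C4 carries one hydrogen and a triple bond to N3, N3 bears a positive formal charge, and O5, joined to N3 by a single bond, bears a negative one. The two ends of this chain are C4 and O5.

The other two atoms come from `COC(=O)[C:7]#[C:8]c1ccccc1`, an alkyne whose triple bond is C7-C8. C7 carries the methyl ester group and C8 carries the phenyl ring, so the two ends of that triple bond are different.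

Now pair the ends as the reaction draws them. C4-C7 forms and O5-C8 forms, in the same step, and these two bonds are the only new ones. Both run between the partners, so a ring closes.

The product is `COC(=O)[c:7]1[cH:4][n:3][o:5][c:8]1-c1ccccc1`, an isoxazole whose ring runs C7, C4, N3, O5, C8. Take each carbon of the former alkyne in turn. C7 ends up bonded to C4, to C8 and to the carbon of the ester group, while C8 ends up bonded to C7, to O5 and to the phenyl ring. C4 keeps its hydrogen. The product holds every atom of both partners and, as drawn, carries no formal charge. No bond inside the ester group or the phenyl ring stands among those that change.

Each number in a solvent rests on single points at the gas-phase geometries, in electronic energy at B3LYP-D3(BJ)/def2-SVP, and is set against the gas phase; the barrier is counted from the complex of the two partners; up to 0.5 kcal/mol counts as about the same.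

For this saddle point the calculation finds a barrier of 19.6 kcal/mol in the gas phase.

In the conductor-like model acetonitrile raises the barrier by 0.2 kcal/mol and toluene raises it by 0.1 kcal/mol: both count as about the same as in the gas phase.

In SMD acetonitrile lowers the barrier by 0.2 kcal/mol and toluene raises it by 0.3 kcal/mol: both count as about the same as in the gas phase.

Which of the two continuum models is used, the conductor-like one or SMD, moves the barrier by no more than 0.5 kcal/mol for either solvent.

The charges are IAO charges.

The labelled atoms are C4, N3 and O5 of the nitrile oxide and C7 and C8 of the alkyne: at them C4-C7 and O5-C8 form, C4-N3 and C7-C8 drop to double bonds, and N3-O5 changes in its computed bond order.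

The labelled atoms bear 0.16 e less charge, whatever its sign, at the transition state than at the reactant end of the path.

Take 100 steps computed alike whose labelled atoms bear over 0.10 e less charge, signs aside, at the transition state: acetonitrile in the conductor-like model lowers the barrier in 31 of them, leaves it about the same in 36 and raises it in 33; this step is among the 36 with about the same barrier; in SMD acetonitrile leaves this step's barrier about the same.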